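A: The forecaster could see the structures, the two bonds that change and the medium; it could see no number of the calculation. The reaction as drawn: `C1(C[N:9](CCC[CH2:2][Br:5])C(c2ccccc2)(c2ccccc2)c2ccccc2)CCCCC1>>[Br-:5].c1ccc(cc1)C(c1ccccc1)(c1ccccc1)[N+:9]1(CC2CCCCC2)CCC[CH2:2]1`

B: What sits on N9 in the reactant?

A: N9 carries a triphenylmethyl group, a cyclohexylmethyl group and a chain of four carbons. That chain carries Br5 on C2. C2-N9 forms and Br5-C2 breaks. The product holds a five-membered ring with a cationic nitrogen, and bromide stands beside it.

A: The change drawn is a ring closure in which an amine expels bromide from its own chain.

B: What reasoning went into the barrier?

A: The forecaster reasoned that a neutral molecule gives a separated cation and anion here. It argued that the gas phase should offer nothing to stabilise that charge. It expected the four-carbon tether and the polarisable phenyl rings to moderate the cost. It thought that forcing N9 toward a four-coordinate centre should push the triphenylmethyl group against its neighbours and raise the barrier somewhat.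

B: And the two lengths?

A: The forecaster reasoned that charge must build up before bromide can leave, so the transition state should be late. It expected Br5-C2 to be well stretched. It expected C2-N9 to be fairly advanced, and the groups on N9 should hold that bond back a little.

B: Then what does the calculation say?

A: Both geometries and energies were obtained with a neural network potential named OrbMol v2. Gas-phase electronic energy is meant, measured from the starting minimum. The computation finds a barrier of 36.0 kcal/mol. The blind guess of 25.0 kcal/mol for the barrier came out 11.0 kcal/mol too low. A single initial conformer underlies the barrier.

B: How does the product side compare?

A: Next comes a 20.4 kcal/mol reaction energy between the two end minima, the products staying together as an ion pair.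

B: What about the two changing bonds at the transition state?

A: GFN2-xTB supplied the Wiberg bond orders. The calculation assigns a C2-N9 bond order of 0.38 at the transition state beside a Br5-C2 bond order of 0.50.

B: Now the bond to bromine, in angstroms.

A: The optimised structures have Br5-C2 at 1.95 Å at the path's start and Br5-C2 at 2.56 Å at the saddle point. The forecast of 2.62 Å for Br5-C2 came out 0.06 Å too long.

B: And the new bond to nitrogen?

A: The computed geometries show a C2-N9 distance of 1.53 Å at the end of the path and C2-N9 at 2.00 Å in the transition state. The forecast of 2.08 Å for C2-N9 proved 0.08 Å too long. The potential aims to copy ωB97M-V/def2-TZVPD. The uphill reaction energy belongs to the gas phase. A polar solvent stabilises the ammonium and bromide ions, and there such a ring closure runs downhill.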